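Notes to self on the loss of dihydrogen from `[CH3:3][O:6][CH2:4]C=O`. Start with what the drawing shows. The ether oxygen O6 sits between two carbons: C3, a methyl carbon, and C4, a methylene carbon. C4 also carries the aldehyde group. H3 is one of the hydrogens on C3, and H4 is one of the hydrogens on C4, so the two leaving hydrogens come from the two carbons that flank O6.

With labels the step is `O=C[CH2:4][O:6][CH3:3]>>[O-]C=[CH:4][O+:6]=[CH2:3].[H][H]`. Reading across the arrow: C3-H3 breaks, C4-H4 breaks, and H3-H4 forms, which gives `[H][H]` as a separate molecule. What remains is `[CH2:3]=[O+:6][CH:4]=C[O-]`. In that drawing C3-O6 and the bond from C4 to the former aldehyde carbon rise to double bonds, the aldehyde carbon-oxygen bond drops to a single bond, O6 carries a formal positive charge, and the former aldehyde oxygen carries a formal negative charge. The reactant is drawn with no formal charges at all; the organic product is drawn with two of them.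

Convention before any energy: the level is B3LYP-D3(BJ)/def2-SVP in the gas phase and the energies are given in electronic energy, unless something else is named; a barrier is counted from the minimum at the reactant end of the path. The saddle point and the minima on both sides were optimised there, and every other level is a single point on those geometries.

Questions to keep open. How high is the barrier for a step that breaks two carbon-hydrogen bonds and ends in a charge-separated drawing? How far does the number differ from level to level? What does the reaction energy look like at each of them?

Barriers to begin with: on the geometries optimised at B3LYP-D3(BJ)/def2-SVP, the saddle point's and those of the minima on both sides, the barrier in electronic energy above the minimum at the reactant end of the path in the gas phase comes to 72.6 kcal/mol at B3LYP-D3(BJ)/def2-SVP, 74.0 kcal/mol at B3LYP/def2-SVP, 82.0 kcal/mol at M06-2X/def2-TZVP and 82.6 kcal/mol at ωB97M-V/def2-TZVP.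

Now the reaction energies, same order of levels. At the geometry's own level the step has a reaction energy in electronic energy between the minima at the two ends of the path at B3LYP-D3(BJ)/def2-SVP in the gas phase that comes to 67.9 kcal/mol. Next in the row stands a reaction energy in electronic energy between the minima at the two ends of the path at B3LYP/def2-SVP//B3LYP-D3(BJ)/def2-SVP in the gas phase that comes to 68.2 kcal/mol. The third entry is a reaction energy in electronic energy between the minima at the two ends of the path at M06-2X/def2-TZVP//B3LYP-D3(BJ)/def2-SVP in the gas phase that comes to 76.2 kcal/mol. The fourth is a reaction energy in electronic energy between the minima at the two ends of the path at ωB97M-V/def2-TZVP//B3LYP-D3(BJ)/def2-SVP in the gas phase that comes to 78.8 kcal/mol.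

Finally the shifts of the barrier against the geometry's own level. For the level with the same basis set, going from B3LYP-D3(BJ)/def2-SVP to B3LYP/def2-SVP//B3LYP-D3(BJ)/def2-SVP, in electronic energy in the gas phase, raises the barrier, counted from the minimum at the reactant end of the path, by 1.4 kcal/mol. Then, going from B3LYP-D3(BJ)/def2-SVP to M06-2X/def2-TZVP//B3LYP-D3(BJ)/def2-SVP, in electronic energy in the gas phase, raises the barrier, counted from the minimum at the reactant end of the path, by 9.4 kcal/mol. And for the remaining one, going from B3LYP-D3(BJ)/def2-SVP to ωB97M-V/def2-TZVP//B3LYP-D3(BJ)/def2-SVP, in electronic energy in the gas phase, raises the barrier, counted from the minimum at the reactant end of the path, by 10.0 kcal/mol.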